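At first sight of the structures the forecaster thought of the strong carbon-hydrogen bonds of a methyl group. Here is the step it looked at: `CC(C)(C)/[C:3]([CH3:4])=[CH:6]/[CH:1]=[O:9]>>CC(C)(C)[C:3](=[CH2:4])/[CH:6]=[CH:1]\[OH:9]`. What can be read off the drawing? The methyl carbon C4 and the tert-butyl group both stand on C3, C3 is doubly bonded to C6, and C6 is joined to the aldehyde carbon C1, which carries O9. H4-C4 breaks and H4-O9 forms. On the way C4-C3 rises to a double bond, C3-C6 drops to a single bond, C6-C1 rises to a double bond and C1-O9 drops to a single bond. As drawn, from left to right, this step is a [1,5] sigmatropic shift of hydrogen from a methyl group, cis to the carbonyl group, to the oxygen of an enone or enal, giving a dienol.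

What would such a change cost? The forecaster reasoned that the strong bond at C4 should push the barrier up. It reasoned that the dienol would be less stable than the aldehyde and would add to the barrier. The forecaster assumed that O9 would have to swing toward the methyl hydrogen at a cost counted into the barrier. It guessed a single figure for the climb. The forecaster expected a late transition state because the reaction would be uphill. It expected H4-C4 to be considerably stretched there and H4-O9 to be already fairly short, and it guessed a distance for each.

What has to be known now is the height of the climb. Before any height can be named, a convention has to be fixed: unless the sentence names something else, read every energy as electronic energy at ωB97M-V/def2-TZVP on geometries from B3LYP-D3(BJ)/def2-SVP in the gas phase and every barrier as measured from the reactant at its lowest located minimum. How much does the height depend on the method chosen? With the saddle point and the minima on both sides kept as optimised at B3LYP-D3(BJ)/def2-SVP, the barrier in electronic energy above the reactant at its lowest located minimum in the gas phase comes to 27.3 kcal/mol at B3LYP-D3(BJ)/def2-SVP, 31.0 kcal/mol at B3LYP/6-31G(d), 29.1 kcal/mol at ωB97X-D/def2-SVP, 29.9 kcal/mol at ωB97X-D/def2-TZVP and 29.8 kcal/mol at ωB97M-V/def2-TZVP. The blind forecast of 34.0 kcal/mol for the barrier in electronic energy above the reactant at its lowest located minimum at ωB97M-V/def2-TZVP//B3LYP-D3(BJ)/def2-SVP in the gas phase was 4.2 kcal/mol too high. And the energy of the whole step? For that the calculation has a reaction energy of 8.6 kcal/mol in electronic energy between the reactant and the product, each at its lowest located minimum at ωB97M-V/def2-TZVP//B3LYP-D3(BJ)/def2-SVP in the gas phase.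

A height leaves the geometry open, and the next thing to ask is where H4 stands at the top. On the carbon side the path begins with H4-C4 at 1.10 Å at the reactant end of the path. At the saddle point the optimised structure has H4-C4 at 1.41 Å at the transition state. The forecast of 1.40 Å for H4-C4 was 0.01 Å too short, which counts as a hit. On the oxygen side the same structure has H4-O9 at 1.24 Å. The forecast of 1.26 Å for H4-O9 was 0.02 Å too long, which counts as a hit. The path ends with H4-O9 at 0.97 Å at the product end of the path.

Is that structure a true saddle point, and what moves in it? The calculation assigns it a single imaginary frequency of 1759i cm-1. Of the stretching of the two forming and breaking bonds in the imaginary mode, H4-O9 makes up 53%.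

Lengths leave open how much bonding remains, and that needs a measure of its own: the bond orders are of Wiberg's kind, in the IAO basis and the charges are IAO charges, at B3LYP-D3(BJ)/def2-SVP. Does charge shift onto the moving hydrogen? That atom carries a charge of 0.16 e on H4 at the reactant end of the path, and the saddle point gives it a charge of 0.27 e on H4 at the transition state. The atom it comes from carries a charge of -0.39 e on C4 at the reactant end of the path and a charge of -0.46 e on C4 at the transition state. The receiving atom carries a charge of -0.41 e on O9 at the reactant end of the path and a charge of -0.42 e on O9 at the transition state.

How far has each bond come at the saddle point? The bonds to the moving hydrogen stand at an H4-O9 bond order of 0.43 and an H4-C4 bond order of 0.42. In the chain of heavy atoms the structure carries a C4-C3 bond order of 1.38 and a C6-C1 bond order of 1.41. Beside them stand a C3-C6 bond order of 1.36 and a C1-O9 bond order of 1.43. H4-O9 stands at 52% of its change in bond order, and H4-C4 stands at 56% of its change in bond order. H4-C4 and H4-O9 are about equally far along at the transition state, and along the path the bonds change in one stage. The two forming and breaking bonds have made 54% of their change in bond order on average at the transition state. The last question is where the saddle point lies between the two ends of the path. The blind forecast that the transition state would be late does not hold: the saddle point is central.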